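`[CH:2]#[N+:7][NH-:4].CCO[C:8](C)=[CH2:1]`

The ring of atoms in which the bonds change is C2, N7, N4, C8 and C1, five atoms at the saddle point of `[CH:2]#[N+:7][NH-:4].CCO[C:8](C)=[CH2:1]>>CCO[C@@:8]1(C)[NH:4][N:7]=[CH:2][CH2:1]1`. As drawn, from left to right, this step is a 1,3-dipolar cycloaddition of a nitrile imine to an alkene.

The three-atom partner is `[CH:2]#[N+:7][NH-:4]`, and its chain runs C2, N7, N4. C2 is a carbon with one hydrogen on it, joined to N7 by a triple bond as drawn. N7 carries the formal plus charge and has a single bond to N4. N4 carries the formal minus charge and one hydrogen. Each end of this chain bears a hydrogen and nothing else.

The alkene is `[CH2:1]=[C:8](C)OCC`, with its double bond between C1 and C8. C1 is the terminal carbon and bears two hydrogens. C8 is the inner carbon and bears a methyl group and an ethoxy group, the latter attached through its oxygen. Both groups stay on C8 through the step.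

Two bonds form in this step. C2-C1 joins the carbon end of the chain to the terminal carbon of the alkene, and N4-C8 joins the nitrogen end to the carbon that bears the methyl and ethoxy groups. C1-C8 drops to a single bond. C2-N7 is drawn as a triple bond in the reactant and as a double bond in the product.

The product is `CCO[C@:8]1(C)[CH2:1][CH:2]=[N:7][NH:4]1`. What is new in it is a neutral five-membered ring with a carbon-nitrogen double bond inside it. The ring carbon C8 now bears four groups other than hydrogen: N4, C1, the methyl group and the ethoxy group. It is drawn with one defined configuration.

Counted from the separated molecules; in this class two molecules meet at the saddle point; all at B3LYP-D3(BJ)/def2-SVP in the gas phase, the geometries and harmonic frequencies too. Vibrations keep half a quantum each even at absolute zero: the zero-point energy; its change on the way to the saddle point goes into the barrier. This reaction's barrier: 6.0 kcal/mol in electronic energy, 7.1 kcal/mol with zero-point energy; the correction is +1.1 kcal/mol. 176 reactions counted for the class: a median correction of +1.4 kcal/mol, four in five between +0.8 kcal/mol and +1.6 kcal/mol. Adding 1.4 kcal/mol to the electronic barrier of each of these reactions gave the one with zero-point energy to within 0.6 kcal/mol in at least four cases in five: the margin to keep. This reaction's own sum, 7.4 kcal/mol, misses the computed 7.1 kcal/mol by 0.3 kcal/mol: inside the margin.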